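Which bonds between the labelled atoms have to be made and broken in `COC(=O)[C:4]1=[C:5](c2ccoc2)[C@@H:9]2O[C@H:2]1[CH:6]=[CH:8]2>>COC(=O)[C:4]#[C:5]c1ccoc1.o1[cH:9][cH:8][cH:6][cH:2]1`? C9-C5 and C2-C4 have to break, and no bond forms between atoms that are apart in the reactant; every other change of bonding lies in bonds that the reactant already has. The step drawn here, read from left to right, is a retro-Diels-Alder loss of an alkyne from a 7-oxanorbornadiene to a furan.

The reactant `COC(=O)[C:4]1=[C:5](c2ccoc2)[C@@H:9]2O[C@H:2]1[CH:6]=[CH:8]2` is a bicycle: a six-membered carbon ring of C2, C4, C5, C9, C8 and C6, spanned across C2 and C9 by a bridging oxygen. C2 and C9 are the two bridgeheads, and each carries one hydrogen. The ring has two drawn double bonds, C4-C5 and C8-C6. C4 carries a methyl ester group. C5 carries a furan ring, joined through a carbon that has no bond to that ring's oxygen. Each bond that breaks joins a bridgehead to a substituted alkene carbon: C9 to C5 and C2 to C4. The bridging oxygen belongs to two five-membered rings, one running through C4 and C5, the other through C6 and C8. Loss of C9-C5 and C2-C4 opens the ring through C4 and C5, and C4-C5 rises to a triple bond in the alkyne `COC(=O)[C:4]#[C:5]c1ccoc1`. The ring through C6 and C8 becomes the furan `o1[cH:9][cH:8][cH:6][cH:2]1`, whose oxygen is the former bridge. In it, C9-C8 and C6-C2 each rise to a double bond, and C8-C6 drops to a single bond.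

In this class one molecule becomes two; the geometries, the harmonic frequencies and the energies all come from one level, B3LYP-D3(BJ)/def2-SVP in the gas phase; for both reaction energies the reactant side's energy is taken off the product side's: a difference between the separate, relaxed molecules of the two sides. In electronic energy the reaction energy is 20.6 kcal/mol, with zero-point energy 17.4 kcal/mol: this step's correction comes to -3.2 kcal/mol. The correction is a change in zero-point energy, the energy that every vibration keeps even at absolute zero: one molecule ends as two, so some vibrations have turned into free motion, and the product side holds less zero-point energy. Whatever the class, over 8,144 computed steps in which one molecule becomes two, the largest with 24 non-hydrogen atoms, the middle one of the corrections is -3.8 kcal/mol; four in five stay between -5.0 kcal/mol and -2.4 kcal/mol; for a step whose class is not counted, that gives: electronic reaction energy less 3.8 kcal/mol, margin 1.4 kcal/mol. Counting this class alone, 242 steps give a median correction of -3.8 kcal/mol, four in five between -4.4 kcal/mol and -3.0 kcal/mol; this step lies inside that range. For a further step of the class: take 3.8 kcal/mol off its electronic reaction energy to obtain the one with zero-point energy; margin 0.8 kcal/mol, that range's farthest reach from its median; such a margin covers the correction alone and says nothing of how accurate either reaction energy is. Here the rule by the count of molecules yields 16.8 kcal/mol and the calculation 17.4 kcal/mol: a gap of 0.6 kcal/mol, inside that rule's margin of 1.4 kcal/mol. By the class's median, 20.6 kcal/mol less 3.8 kcal/mol, the estimate for this step is 16.8 kcal/mol: a gap of 0.6 kcal/mol to the computed 17.4 kcal/mol, inside the class's margin of 0.8 kcal/mol; the two estimates are equally close.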